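Each partner carries its substituents directly on or beside the atoms that react. In `C=C[N:7]=[N+:6]=[N-:2]` a vinyl group sits on N7, the end of the nitrogen chain N7, N6, N2, and N2 at the far end bears no substituent. In `CC(C)O[CH:5]=[C:9](C)C` the double bond joins C5 and C9: C5 bears an isopropoxy group and a hydrogen, and C9 bears two methyl groups. The product as drawn is `C=C[N:7]1[N:6]=[N:2][C@@H:5](OC(C)C)[C:9]1(C)C`. There N7 is joined to C9 and N2 to C5, so a five-membered ring closes through N7, N6, N2, C5 and C9. Two bonds form, N7-C9 and N2-C5. N7-N6 drops to a single bond, and C9-C5 drops to a single bond.

The step drawn here, read from left to right, is a 1,3-dipolar cycloaddition of an azide to an alkene.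

At the saddle point the reacting atoms form a ring of five atoms. This saddle point and the minima on both sides were optimised at B3LYP-D3(BJ)/def2-SVP, and each further level in this discussion is a single point on those geometries. How high is the barrier at the level that produced these structures? And what do the other levels give for this same saddle point? What follows is electronic energy at B3LYP-D3(BJ)/def2-SVP in the gas phase, with each barrier counted from the separated molecules, wherever nothing else is named. The optimising level itself yields a barrier of 14.6 kcal/mol at B3LYP-D3(BJ)/def2-SVP in the gas phase, in electronic energy, above the separated molecules. The first of the single-point levels returns a barrier of 21.8 kcal/mol at B3LYP/6-31G(d)//B3LYP-D3(BJ)/def2-SVP in the gas phase, in electronic energy, above the separated molecules. The second single-point level yields a barrier of 20.6 kcal/mol at ωB97X-D/6-311+G(d,p)//B3LYP-D3(BJ)/def2-SVP in the gas phase, in electronic energy, above the separated molecules.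

Where do the two sides of the equation stand relative to each other? The optimising level places them at a reaction energy of -27.8 kcal/mol at B3LYP-D3(BJ)/def2-SVP in the gas phase, in electronic energy, between the separate, relaxed molecules of the two sides. The first single-point level gives a reaction energy of -20.3 kcal/mol at B3LYP/6-31G(d)//B3LYP-D3(BJ)/def2-SVP in the gas phase, in electronic energy, between the separate, relaxed molecules of the two sides. The second gives a reaction energy of -31.3 kcal/mol at ωB97X-D/6-311+G(d,p)//B3LYP-D3(BJ)/def2-SVP in the gas phase, in electronic energy, between the separate, relaxed molecules of the two sides.

How far, then, does each single-point barrier stand from the one at the optimising level? The discussion concerns this one saddle point alone, and the levels are taken in the same sequence as before. For the first of them, going from B3LYP-D3(BJ)/def2-SVP to B3LYP/6-31G(d)//B3LYP-D3(BJ)/def2-SVP, in electronic energy in the gas phase, raises the barrier, counted from the separated molecules, by 7.2 kcal/mol. For the second, going from B3LYP-D3(BJ)/def2-SVP to ωB97X-D/6-311+G(d,p)//B3LYP-D3(BJ)/def2-SVP, in electronic energy in the gas phase, raises the barrier, counted from the separated molecules, by 6.0 kcal/mol.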